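Let us write the step on the board and start with the bonds: `CC(C)(C)[C@H:5]1[CH:2]=[C:7](C)[O:9]1>>CC(C)(C)/[CH:5]=[CH:2]\[C:7](C)=[O:9]`. O9-C5 breaks. O9-C7 rises to a double bond. C2-C5 rises to a double bond, and C7-C2 drops to a single bond. The reactant as drawn holds a four-membered ring, with a tert-butyl group on C5 and a methyl group on C7. Both groups stay on their carbons, and the product is an open chain with C7 as its carbonyl carbon. The step drawn here, read from left to right, is a four-electron ring opening of a 2H-oxete.

So we have one saddle point to talk about and a number to hang on it. How high does it stand? Does the number stay put as we move from one kind of energy to the next? And from where do we start counting? We need a convention before we write anything down: barriers are counted from the reactant at its lowest located minimum; unless something else is named they are given in electronic energy, in the gas phase, at ωB97M-V/def2-TZVP//B3LYP-D3(BJ)/def2-SVP.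

On that footing, the calculation finds a 31.5 kcal/mol barrier in electronic energy above the reactant at its lowest located minimum at ωB97M-V/def2-TZVP//B3LYP-D3(BJ)/def2-SVP in the gas phase. Now we walk along the kinds of energy, one at a time, and write each beside the one before. Zero-point energy comes next, and with it we have a 29.8 kcal/mol barrier in electronic energy with zero-point energy above the reactant at its lowest located minimum at ωB97M-V/def2-TZVP//B3LYP-D3(BJ)/def2-SVP in the gas phase. Seen as a shift, going from electronic energy to electronic energy with zero-point energy at B3LYP-D3(BJ)/def2-SVP in the gas phase lowers the barrier, counted from the reactant at its lowest located minimum, by 1.7 kcal/mol. Enthalpy is the next entry on the board, where we write a 29.8 kcal/mol barrier in enthalpy above the reactant at its lowest located minimum at ωB97M-V/def2-TZVP//B3LYP-D3(BJ)/def2-SVP in the gas phase. For free energy we write a 29.7 kcal/mol barrier in free energy (harmonic, 1 atm) above the reactant at its lowest located minimum at ωB97M-V/def2-TZVP//B3LYP-D3(BJ)/def2-SVP in the gas phase. As a shift again, going from electronic energy to free energy (harmonic, 1 atm) at B3LYP-D3(BJ)/def2-SVP in the gas phase lowers the barrier, counted from the reactant at its lowest located minimum, by 1.8 kcal/mol. The low modes then get a treatment of their own, and we note a 29.7 kcal/mol barrier in free energy (low modes after Grimme, 1 atm) above the reactant at its lowest located minimum at ωB97M-V/def2-TZVP//B3LYP-D3(BJ)/def2-SVP in the gas phase.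

One choice remains. The standard state is the reference at which a free energy is quoted, and for a dissolved species that reference is a fixed concentration of solute. Our board then carries a 29.7 kcal/mol barrier in free energy (harmonic, 1 M) above the reactant at its lowest located minimum at ωB97M-V/def2-TZVP//B3LYP-D3(BJ)/def2-SVP in the gas phase. With both choices made, we write a 29.7 kcal/mol barrier in free energy (low modes after Grimme, 1 M) above the reactant at its lowest located minimum at ωB97M-V/def2-TZVP//B3LYP-D3(BJ)/def2-SVP in the gas phase.

Now the starting point. A path has its own end on the reactant side, so a second zero is open to us. From that end we read a 31.5 kcal/mol barrier in electronic energy above the minimum at the reactant end of the path at ωB97M-V/def2-TZVP//B3LYP-D3(BJ)/def2-SVP in the gas phase.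

Where does the step lead? The step has a reaction energy in electronic energy between the minima at the two ends of the path at B3LYP-D3(BJ)/def2-SVP in the gas phase that comes to -21.9 kcal/mol. We also quote a reaction energy in electronic energy between the minima at the two ends of the path at ωB97M-V/def2-TZVP//B3LYP-D3(BJ)/def2-SVP in the gas phase that comes to -17.3 kcal/mol.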